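Exam question: for the step `CC1(C)C[C@H](NC(=O)C(=O)Nc2ccc3cc[nH]c3c2)CC(C)(C)[N@+:6]1([CH2:5][CH:1]=[CH2:2])[O-:8]>>CC1(C)CC(CC(C)([N:6]1[O:8][CH2:2][CH:1]=[CH2:5])C)NC(=O)C(Nc1ccc2cc[nH]c2c1)=O`, how large is the barrier, and how long are C2-O8 and C5-N6 at the saddle?

The forecaster judged the four methyl groups flanking N6 to be the main influence on this step. It reasoned that breaking C5-N6 would bring relief at the tetrasubstituted nitrogen. The forecaster argued that the loss of the separated charges should make the step strongly exothermic. It reasoned that the gas phase should lower the barrier further for a reactant with separated charges. It judged that these factors and a weak C5-N6 bond should bring the barrier below that of an ordinary acyclic allyl amine oxide, while the approach of the allyl group to oxygen should retain some cost. The forecaster reasoned that a strongly exothermic step should have an early transition state. It expected the weak C5-N6 bond to stretch appreciably all the same, and it expected the forming C2-O8 bond to remain long.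

The reaction is a [2,3]-sigmatropic shift of an N-allyl amine oxide.

As drawn, C2-O8 forms and C5-N6 breaks, while C1-C5 becomes a double bond and C2-C1 becomes single. In the reactant N6 carries the positive formal charge and O8 the negative one. In the product both atoms are neutral, O8 is bonded to N6 and C2, and C5 is the terminal alkene carbon.

Structures and energies were computed with a neural network potential, OrbMol v2. Barriers count from the starting minimum, as gas-phase electronic energy.

The height asked for is a barrier of 19.7 kcal/mol. The blind forecast of 14.0 kcal/mol for the barrier proved 5.7 kcal/mol too low. For the energy balance of the step, the calculation finds a reaction energy that comes to -15.0 kcal/mol from start to end of the path. One initial conformer stands behind the barrier.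

The geometry comes next. The bond orders are Wiberg's, from GFN2-xTB. Among the allyl carbons, the calculation shows a bond order of 1.45 for C1-C5 in the transition structure and a bond order of 1.45 for C2-C1. The bonds that form and break carry a bond order of 0.40 for C2-O8 and a bond order of 0.38 for C5-N6.

The breaking bond is present in the reactant with C5-N6 at 1.52 Å at the path's start. The optimised saddle point shows C5-N6 of length 2.00 Å in the transition structure. The forecast of 2.00 Å for C5-N6 came out right to the printed digit.

The forming bond appears in the product with C2-O8 at 1.43 Å at the path's product end. The saddle point shows C2-O8 of length 1.97 Å at the saddle point. The forecast of 2.12 Å for C2-O8 lay 0.15 Å too long. The potential aims to copy ωB97M-V/def2-TZVPD. To match DFT on similar steps, the energy of the saddle point was lowered by three tenths of a kcal/mol. Not drawn is a hydrogen bond at the start, from a hydrogen on nitrogen to O8.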